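Start with the groups at the reacting atoms in the drawing: `C=C/[CH:2]=[N+:4](/C)[O-:1].FC(F)(F)[N:7]=[CH2:5]>>C=C[C@H:2]1[N:4](C)[O:1][CH2:5][N:7]1C(F)(F)F`. As drawn, from left to right, this step is a 1,3-dipolar cycloaddition of a nitrone to an imine. The nitrone carries a vinyl group on C2, and this carbon also bears one hydrogen and is joined to N4 by a double bond. N4 bears the formal positive charge and a methyl group, and it is joined to O1, which bears the formal negative charge. That gives a row of three atoms, C2, N4 and O1, with C2 and O1 as its two ends. The imine brings two reacting atoms. C5 is a methylene end with two hydrogens and nothing else on it. N7 carries a trifluoromethyl group and is joined to C5 by a double bond. The carbon-carbon double bond of the vinyl group stands on both sides of the arrow and takes no part in the change as drawn.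

Now pair the ends. C2 meets N7 and the C2-N7 bond forms; O1 meets C5 and the O1-C5 bond forms. C2-N4 drops to a single bond, and N7-C5 drops to a single bond. The formal charges on N4 and O1 are gone from the drawn product. That product, `C=C[C@H:2]1[N:4](C)[O:1][CH2:5][N:7]1C(F)(F)F`, holds a new five-membered ring with two carbons, two nitrogens and one oxygen in it. C2 now bears the vinyl group, one hydrogen, N4 and N7, and it is drawn as a stereocentre; C5 is a ring methylene between O1 and N7. Electronic energies in the gas phase, barriers from the separated molecules; both levels on geometries from B3LYP-D3(BJ)/def2-SVP. This step's barrier is 2.7 kcal/mol at B3LYP-D3(BJ)/def2-SVP and 4.8 kcal/mol at ωB97M-V/def2-TZVP: it moves by +2.1 kcal/mol. Of its class 56 steps are computed alike: for them that move has a median of +3.3 kcal/mol, and eight of ten lie between +2.1 kcal/mol and +4.5 kcal/mol: this step lies at the lower edge of that span. Add the class's median to a barrier at B3LYP-D3(BJ)/def2-SVP: in eight of ten or more of these steps the sum lay within 1.2 kcal/mol of the barrier at ωB97M-V/def2-TZVP; on a next step of the class allow for as much. For this step too the sum came within the allowance: 6.0 kcal/mol, 1.2 kcal/mol from its barrier at ωB97M-V/def2-TZVP; with nothing added the two barriers lie 2.1 kcal/mol apart; this step is itself among the 56 steps counted.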